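`O=[C:8]=[C:6](F)F.CCC[C:3]#[C:7]C(F)(F)F`

What do people mean by "the barrier" of this step, when one saddle point seems to carry several numbers?

Start with what is drawn, before any energy. In the ketene, C8 carries the oxygen and is doubly bonded to C6, and C6 bears two fluorine atoms. In the alkyne, C3 carries a propyl chain, and C7, its partner in the triple bond, carries the trifluoromethyl group. The reaction as drawn is `O=[C:8]=[C:6](F)F.CCC[C:3]#[C:7]C(F)(F)F>>CCC[C:3]1=[C:7](C(F)(F)F)[C:6](F)(F)[C:8]1=O`. The step drawn here, read from left to right, is a [2+2] cycloaddition of a ketene with an alkyne to a cyclobutenone. C6-C7 forms, C8-C3 forms, C3-C7 drops to a double bond, and C6-C8 drops to a single bond. The product holds a four-membered ring with the carbonyl group in it.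

Three questions are open. From which starting point is the barrier counted? What does it become at other levels on the same geometries? What does a model of the solvent do to it?

First, the convention: the level is ωB97M-V/def2-TZVP//B3LYP-D3(BJ)/def2-SVP in the gas phase, the energies are given in electronic energy and a barrier is counted from the separated molecules, unless something else is named. This step has a barrier of 10.7 kcal/mol at ωB97M-V/def2-TZVP//B3LYP-D3(BJ)/def2-SVP in the gas phase, in electronic energy, above the separated molecules.

The two partners also form a complex, and that minimum at the reactant end of the path is a starting point of its own. Counted from there, the calculation gives a barrier of 14.0 kcal/mol at ωB97M-V/def2-TZVP//B3LYP-D3(BJ)/def2-SVP in the gas phase, in electronic energy, above the complex of the two partners. How far apart do the two zeros lie at the level of the geometries? Counted from the complex of the two partners the barrier in electronic energy at B3LYP-D3(BJ)/def2-SVP in the gas phase is 5.4 kcal/mol higher than counted from the separated molecules. One caution: in a basis of this size each partner borrows the other's basis functions once the two are close, which lowers the complex and the transition state by a few kcal/mol against the separated molecules (basis-set superposition).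

Now keep the structures and change the method alone. What does each level make of the same saddle point? With the saddle point and the minima on both sides kept as optimised at B3LYP-D3(BJ)/def2-SVP, the barrier in electronic energy above the separated molecules in the gas phase comes to 5.8 kcal/mol at B3LYP-D3(BJ)/def2-SVP, 3.6 kcal/mol at B3LYP-D3(BJ)/6-31G(d), 9.9 kcal/mol at M06-2X/6-311+G(d,p), 11.9 kcal/mol at ωB97X-D/def2-TZVP and 10.7 kcal/mol at ωB97M-V/def2-TZVP.

Each of these can be set against the level on which the geometries were optimised. Going from B3LYP-D3(BJ)/def2-SVP to B3LYP-D3(BJ)/6-31G(d)//B3LYP-D3(BJ)/def2-SVP, in electronic energy in the gas phase, lowers the barrier, counted from the separated molecules, by 2.2 kcal/mol. In the same comparison, going from B3LYP-D3(BJ)/def2-SVP to M06-2X/6-311+G(d,p)//B3LYP-D3(BJ)/def2-SVP, in electronic energy in the gas phase, raises the barrier, counted from the separated molecules, by 4.1 kcal/mol. Then, going from B3LYP-D3(BJ)/def2-SVP to ωB97X-D/def2-TZVP//B3LYP-D3(BJ)/def2-SVP, in electronic energy in the gas phase, raises the barrier, counted from the separated molecules, by 6.1 kcal/mol.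

The medium comes last, with two continuum models for each of two solvents. At B3LYP-D3(BJ)/def2-SVP, in electronic energy, a conductor-like polarizable continuum model of toluene in place of the gas phase moves the barrier, counted from the separated molecules, by 0.4 kcal/mol: the two values count as about the same. Next, at B3LYP-D3(BJ)/def2-SVP, in electronic energy, the SMD (solvation model based on density) continuum model of toluene in place of the gas phase moves the barrier, counted from the separated molecules, by 0.4 kcal/mol: the two values count as about the same. For the other solvent, at B3LYP-D3(BJ)/def2-SVP, in electronic energy, a conductor-like polarizable continuum model of acetonitrile in place of the gas phase moves the barrier, counted from the separated molecules, by 0.7 kcal/mol: the two values count as about the same. With the second model, at B3LYP-D3(BJ)/def2-SVP, in electronic energy, the SMD (solvation model based on density) continuum model of acetonitrile in place of the gas phase lowers the barrier, counted from the separated molecules, by 1.1 kcal/mol.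

Where does the step lead? It has a reaction energy of -68.2 kcal/mol at B3LYP-D3(BJ)/def2-SVP in the gas phase, in electronic energy, between the minima at the two ends of the path. It also has a reaction energy of -70.1 kcal/mol at ωB97M-V/def2-TZVP//B3LYP-D3(BJ)/def2-SVP in the gas phase, in electronic energy, between the minima at the two ends of the path.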